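`C/[N+:7]([O-:2])=[CH:8]/C1CC1.C/[CH:4]=[CH:6]\CC#N`

I need two new bonds, C8-C6 and O2-C4, in this reaction: `C/[N+:7]([O-:2])=[CH:8]/C1CC1.C/[CH:4]=[CH:6]\CC#N>>C[N:7]1[O:2][C@H:4](C)[C@H:6](CC#N)[C@@H:8]1C1CC1`. I read the structures now and take the open questions as the path reaches them.

I take the left side apart. One partner is `C/[N+:7]([O-:2])=[CH:8]/C1CC1`. N7 carries a methyl group and the formal positive charge. O2 carries the formal negative charge. C8 is joined to N7 by a double bond and carries the cyclopropyl ring. The other partner is `C/[CH:4]=[CH:6]\CC#N`. C4 and C6 share the double bond. C4 carries a methyl group. C6 carries the cyanomethyl group.

Now the right side. The product `C[C@H:4]1[O:2][N:7](C)[C@@H:8](C2CC2)[C@H:6]1CC#N` contains a new five-membered ring. I walk round it by label: N7, O2, C4, C6, C8, and back to N7. That walk uses both new bonds. C8-N7 drops to a single bond. C6-C4 drops to a single bond. N7 keeps its methyl group and its bond to O2. Both formal charges are gone in the product. C4, C6 and C8 are stereocentres as drawn. The cyano group and the cyclopropyl ring stay as they are.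

The step drawn here, read from left to right, is a 1,3-dipolar cycloaddition of a nitrone to an alkene. The transition state here is exo.

I fix my terms now. Energies are given in electronic energy at B3LYP-D3(BJ)/def2-SVP in the gas phase and a barrier is counted from the complex of the two partners, unless something else is named. Bond orders are Wiberg bond orders in the IAO basis and charges are IAO charges.

I look at C8-C6 and O2-C4 now. Once 1% of the stretch of the path in which the bonds change lies behind, the electronic energy at B3LYP-D3(BJ)/def2-SVP in the gas phase has come to 7.3 kcal/mol above the complex of the two partners; C8-C6 measures 2.85 Å (bond order 0.04), O2-C4 measures 2.56 Å (0.06).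

Where does the transition state lie, with C8-C6 and O2-C4 both forming? 52% of the stretch of the path in which the bonds change lies before the transition state. Early or late is judged here by the bond orders: on average the two forming bonds have come 40% of their way at the transition state (early under 40%, late over 60%), which makes it central; the place on the way, in per cent of the stretch, is a second measure.

How high is the saddle point for C8-C6 and O2-C4? That saddle point carries a 19.5 kcal/mol barrier above the complex of the two partners, in electronic energy at B3LYP-D3(BJ)/def2-SVP in the gas phase. Beside it stands a 21.7 kcal/mol barrier above the complex of the two partners, in electronic energy at ωB97M-V/def2-TZVP//B3LYP-D3(BJ)/def2-SVP in the gas phase.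

Do C8-C6 and O2-C4 change together, or one after the other? Along the path C8-C6 and O2-C4 change together. C8-C6 and O2-C4 are about equally far along at the transition state. The path runs in one stage.

I want a figure for each of C8-C6 and O2-C4. C8-C6 has made half of its change by 58% of the stretch of the path in which the bonds change, and O2-C4 has made half of its change by 60% of that stretch.

I look at C8-C6 and O2-C4 once more. Once 99% of the stretch of the path in which the bonds change lies behind, the electronic energy at B3LYP-D3(BJ)/def2-SVP in the gas phase has come to 10.4 kcal/mol below the complex of the two partners; C8-C6 measures 1.64 Å (bond order 0.92), O2-C4 measures 1.56 Å (0.87). From the point at 99% of that stretch the energy has 6.4 kcal/mol yet to fall to the minimum at the product end of the path. The calculation gives a reaction energy that comes to -16.8 kcal/mol between the minima at the two ends of the path, in electronic energy at B3LYP-D3(BJ)/def2-SVP in the gas phase.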